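`Cl[C:8]([CH:9]=[C:6]=[O:4])=[O:3].C=C[CH:2]=[O:7]>>C=C[C@@H:2]1[O:3][C:8](Cl)=[CH:9][C:6](=[O:4])[O:7]1`

`FC(F)(F)[C:8]([CH:9]=[C:6]=[O:4])=[O:3].C=C[CH:2]=[O:7]>>C=C[C@@H:2]1[O:3][C:8](C(F)(F)F)=[CH:9][C:6](=[O:4])[O:7]1`

One class holds both reactions shown: taken from left to right as drawn, either one is a [4+2] cycloaddition of an alpha-oxoketene with a carbonyl compound to a 1,3-dioxin-4-one.

Both reactions share one partner on the left-hand side, the aldehyde `C=C[CH:2]=[O:7]`, with C2 as its carbonyl carbon and O7 as its carbonyl oxygen. Beside it stands `Cl[C:8]([CH:9]=[C:6]=[O:4])=[O:3]` in the chloro member and `FC(F)(F)[C:8]([CH:9]=[C:6]=[O:4])=[O:3]` in the trifluoromethyl member, each with C8 as a carbonyl carbon bearing O3, joined through C9 to the ketene carbon C6, which bears O4. The right-hand side holds one molecule, `C=C[C@H:2]1[O:7][C:6](=[O:4])[CH:9]=[C:8](Cl)[O:3]1` in the chloro member and `C=C[C@H:2]1[O:7][C:6](=[O:4])[CH:9]=[C:8](C(F)(F)F)[O:3]1` in the trifluoromethyl member, whose six-membered ring runs C2, O3, C8, C9, C6, O7. In both reactions the new bonds are O3-C2 and C6-O7. No pair of atoms bonded on the left-hand side is parted on the right-hand side. O3-C8, C9-C6 and C2-O7 each drop to a single bond, and C8-C9 rises to a double bond. The one group changed is the group on C8: chlorine in the chloro member, trifluoromethyl in the trifluoromethyl member. It sits on C8 on both sides. C8 is an atom whose bonds to O3 and C9 change, and neither new bond ends on it; O3, an end of the new bond O3-C2, is its direct neighbour.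

Two reaction energies within 1.0 kcal/mol of each other are too close to call; otherwise the more negative one is named as the lower; neither the kind of energy nor the medium changes: each number is an electronic reaction energy in the gas phase; at neither level is a structure relaxed again: reactants and products stand as optimised at B3LYP-D3(BJ)/def2-SVP; one definition serves both members: right-hand side less left-hand side, taken between the separate, relaxed molecules of the two sides.

At B3LYP/def2-SVP, -11.9 kcal/mol is computed as the reaction energy of the chloro member, -21.4 kcal/mol as that of the trifluoromethyl member, so that the trifluoromethyl member lies 9.5 kcal/mol lower.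

Taken at B3LYP-D3(BJ)/def2-SVP, the reaction energy is -16.4 kcal/mol in the chloro member's case and -27.7 kcal/mol in the trifluoromethyl member's; the two differ by 11.3 kcal/mol, with the trifluoromethyl member the lower.

The trifluoromethyl member's reaction energy less the chloro member's equals the energy of an exchange on paper, in which the trifluoromethyl member's reaction runs forwards and the chloro member's backwards.

As the level changes, the chloro member's reaction energy shifts by -4.5 kcal/mol, the trifluoromethyl member's by -6.3 kcal/mol; with its sign, the difference is -9.5 kcal/mol before and -11.3 kcal/mol after the change, 1.8 kcal/mol apart.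

For this class the count runs over 828 pairs, which draw on 470 reactions: the median sizes are 5.6 kcal/mol for the shift of a reaction energy and 0.5 kcal/mol for the change of a difference; in eight pairs out of ten the change stays at 1.1 kcal/mol or less; of 572 pairs with a lower member at B3LYP/def2-SVP, that member is still the lower at B3LYP-D3(BJ)/def2-SVP in 503, the other one in 1, and the call is too close in 68; the pairs counted for the class include this pair.

For one more pair from the class, the difference at B3LYP-D3(BJ)/def2-SVP can be put equal to the one at B3LYP/def2-SVP, a rule that is off by 1.1 kcal/mol or less eight times out of ten; the ranking is kept in 503 of 572 ranked pairs; one reaction energy alone shifts by 5.6 kcal/mol in the median, at least double the 0.5 kcal/mol of a difference; whether either level is right in itself, these counts do not say.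

The rule, applied to this pair, misses by 1.8 kcal/mol, outside the 1.1 kcal/mol allowed; at B3LYP/def2-SVP as at B3LYP-D3(BJ)/def2-SVP, the lower reaction energy belongs to the trifluoromethyl member.

How often such an estimate holds was counted on some computed cases of the class; for further cases it may hold less often.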